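Look at the ring with me before anything moves. The reactant is `CC1=CNC(=O)C(=O)C1`, with labels `C[C:4]1=[CH:6]N[C:3](=O)[C:2](=O)C1`. You have a six-membered ring. C4 bears a methyl group and is joined by a double bond to C6, which carries one hydrogen and sits next to the nitrogen. On the other side of the nitrogen stands C3, a carbonyl carbon, and its neighbour C2 is a carbonyl carbon too. A methylene group links C2 back to C4.

Now the product, `C[C@@:4]1([C@H:6]2N[C:3]2=O)C[C:2]1=O`. What has to happen? C3-C6 forms, and that gives a three-membered ring of C6, the nitrogen and C3. C2-C4 forms, and that gives a second three-membered ring of C4, C2 and the methylene carbon. C3-C2 breaks. C4-C6 drops to a single bond and is what still links the two small rings. The four reacting atoms make up a ring of four in the transition state.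

What would you say from the structures alone? A forecaster who saw no number tried it. The forecaster reasoned that the nitrogen lone pair makes C4 the nucleophilic end of the double bond and that C2 is the better electrophile of the two carbonyl carbons. It expected C4 to move toward C2 at the outset, with an alkoxide developing on C2. That alkoxide should then push out C3-C2, and the freed acyl carbon C3 should close onto C6 at the end. The forecaster concluded that C3-C2 would change before C3-C6, and that such a sequence would give the path two stages. The forecaster argued that two small rings place the product high above the reactant, so the transition state should look like the product and should be late. The barrier was expected to be very high for the same reason.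

Let us walk the path. Two conventions come in here: barriers are counted from the minimum at the reactant end of the path; unless something else is named they are given in electronic energy, in the gas phase, at B3LYP-D3(BJ)/def2-SVP; and the bond orders are of Wiberg's kind, in the IAO basis.

Keep your eye on the three distances among the reacting carbons in the opening part of the stretch: at 26% of the stretch of the path in which the bonds change the electronic energy at B3LYP-D3(BJ)/def2-SVP in the gas phase is 44.6 kcal/mol above the minimum at the reactant end of the path, with C3-C6 at 2.13 Å (bond order 0.05), C2-C4 at 2.06 Å (0.12), C3-C2 at 1.79 Å (0.74).

Where is the top? The calculation gives a barrier of 110.6 kcal/mol in electronic energy above the minimum at the reactant end of the path at B3LYP-D3(BJ)/def2-SVP in the gas phase. Beside it stands a barrier of 108.7 kcal/mol in electronic energy above the minimum at the reactant end of the path at ωB97M-V/def2-TZVP//B3LYP-D3(BJ)/def2-SVP in the gas phase. On the height: the blind forecast of 75.0 kcal/mol for the barrier in electronic energy above the minimum at the reactant end of the path at B3LYP-D3(BJ)/def2-SVP in the gas phase lies 35.6 kcal/mol under the calculated value.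

And where on the path does that top lie? In the calculation, the transition state comes at 70% of the stretch of the path in which the bonds change. On its position: the blind forecast that the transition state would be late holds: judged by how far the bond changes have come, the transition state is late.

Now look at the same three distances at the product end, where the two small rings stand: at 98% of the stretch of the path in which the bonds change the electronic energy at B3LYP-D3(BJ)/def2-SVP in the gas phase is 88.3 kcal/mol above the minimum at the reactant end of the path, with C3-C6 at 1.56 Å (bond order 0.84), C2-C4 at 1.49 Å (0.88), C3-C2 at 2.52 Å (0.03).

Do the bonds go one by one? On the sequence: the blind forecast that C3-C2 would change before C3-C6 along the path has the printed bond orders leaning in its favour: they put C3-C2 ahead, though the lead is not wide enough on every measure for a firm call. On the shape of the path: the forecast that the path would run in two stages does not hold: along the path the bonds change in one stage.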